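Look at what sits on the reacting atoms in `CO[c:3]1[cH:2][cH:9]o[cH:7]1.CN(C)C(=O)C[CH:1]=[O:8]>>CO[C:3]1=[CH:2][C@@H:9]2O[C@H:7]1[C@H:1](CC(=O)N(C)C)[O:8]2`. In the five-membered ring, C3 carries the methoxy group, and C7, its neighbour, is bonded to the ring oxygen. C9, the other carbon on that oxygen, has C2 beside it, and C7 and C9 each bear only hydrogen. In the other molecule, C1 is the aldehyde carbon, doubly bonded to O8, and it carries the methylene that leads to the dimethylamide group. Two bonds form: C7-C1 and C9-O8. In the drawn product, C3-C2 rises to a double bond, while C7-C3, C2-C9 and C1-O8 each drop to a single bond. As drawn, from left to right, this step is a hetero-Diels-Alder reaction of a diene with a heterodienophile.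

What has to be known before a barrier can be quoted? First, which structures it rests on. The saddle point, an endo transition state whose reacting atoms form a ring of six atoms, and the minima on both sides were optimised at B3LYP-D3(BJ)/def2-SVP; every other level here is a single point on those structures. Next, how high is the saddle point? Here the level is B3LYP-D3(BJ)/def2-SVP in the gas phase, energies are told in electronic energy and a barrier is measured from the separated molecules, save where something else is named. The calculation finds a barrier that comes to 15.2 kcal/mol above the separated molecules, in electronic energy at B3LYP-D3(BJ)/def2-SVP in the gas phase. And what separates the two ends? Next comes a -1.3 kcal/mol reaction energy between the separate, relaxed molecules of the two sides, in electronic energy at B3LYP-D3(BJ)/def2-SVP in the gas phase.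

How much of this rests on the dispersion term? Take that term away and the barrier is a barrier that comes to 23.6 kcal/mol above the separated molecules, in electronic energy at B3LYP/def2-SVP//B3LYP-D3(BJ)/def2-SVP in the gas phase. For the two ends the result is a 6.8 kcal/mol reaction energy between the separate, relaxed molecules of the two sides, in electronic energy at B3LYP/def2-SVP//B3LYP-D3(BJ)/def2-SVP in the gas phase. At B3LYP-D3(BJ)/def2-SVP, in electronic energy, the D3(BJ) dispersion term lowers the barrier, counted from the separated molecules, by 8.4 kcal/mol.

What does another level on the same basis set give? On the same geometries there is a barrier that comes to 16.2 kcal/mol above the separated molecules, in electronic energy at ωB97X-D/def2-SVP//B3LYP-D3(BJ)/def2-SVP in the gas phase. Its two ends come with a -5.8 kcal/mol reaction energy between the separate, relaxed molecules of the two sides, in electronic energy at ωB97X-D/def2-SVP//B3LYP-D3(BJ)/def2-SVP in the gas phase. Set against B3LYP-D3(BJ)/def2-SVP, ωB97X-D/def2-SVP//B3LYP-D3(BJ)/def2-SVP moves the barrier, counted from the separated molecules, by 1.0 kcal/mol: the two values count as about the same; both barriers are in electronic energy in the gas phase.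

And if the basis set is changed? The calculation now has a barrier that comes to 13.9 kcal/mol above the separated molecules, in electronic energy at B3LYP-D3(BJ)/6-31G(d)//B3LYP-D3(BJ)/def2-SVP in the gas phase. For the ends there is a -3.6 kcal/mol reaction energy between the separate, relaxed molecules of the two sides, in electronic energy at B3LYP-D3(BJ)/6-31G(d)//B3LYP-D3(BJ)/def2-SVP in the gas phase. Set against B3LYP-D3(BJ)/def2-SVP, B3LYP-D3(BJ)/6-31G(d)//B3LYP-D3(BJ)/def2-SVP lowers the barrier, counted from the separated molecules, by 1.3 kcal/mol; both barriers are in electronic energy in the gas phase.

One question remains: what does M06-2X/6-31G(d) give? The barrier stands as a barrier that comes to 14.6 kcal/mol above the separated molecules, in electronic energy at M06-2X/6-31G(d)//B3LYP-D3(BJ)/def2-SVP in the gas phase. The ends are separated by a -8.9 kcal/mol reaction energy between the separate, relaxed molecules of the two sides, in electronic energy at M06-2X/6-31G(d)//B3LYP-D3(BJ)/def2-SVP in the gas phase. Set against B3LYP-D3(BJ)/def2-SVP, M06-2X/6-31G(d)//B3LYP-D3(BJ)/def2-SVP moves the barrier, counted from the separated molecules, by 0.6 kcal/mol: the two values count as about the same; both barriers are in electronic energy in the gas phase.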